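What is the barrier of this step in two kinds of calculation, and what do I allow for on a next step of the same class?

Start with the groups on the reacting atoms, as drawn in `C[C:8](=O)[O:7]/[CH:1]=[N:9]/c1ccc(C#N)cc1>>C[C:8](=O)[N:9](c1ccc(C#N)cc1)[CH:1]=[O:7]`. The step drawn here, read from left to right, is a Mumm rearrangement.

On the left, C1 carries one hydrogen and stands between two heteroatoms: a single bond joins it to O7 and a double bond joins it to N9. O7 links C1 to C8, the carbonyl carbon of an acetyl group, and C8 bears a methyl group and a doubly bonded oxygen beside O7. N9 carries a phenyl ring, and that ring has a cyano group para to N9. The reacting atoms N9, C1 and O7 thus form a chain with the acetyl group at its oxygen end, and N9 lies two bonds from O7, through C1.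

Four bonds change in this one step. The bond N9-C8 forms and the bond O7-C8 breaks. C1-O7 rises to a double bond, and C1-N9 drops to a single bond. C8 has three neighbours on each side of the arrow: the methyl carbon and its carbonyl oxygen on both sides, with O7 as the third on the left and N9 as the third on the right. The hydrogen on C1, the methyl group, the phenyl ring and the cyano group keep the bonds they have.

In the product N9 bears three groups: the acetyl group through C8, a formyl group made of C1 and O7, and the phenyl ring with its cyano group. The drawn molecule is an imide.

Gas phase, electronic energies, barriers from the reactant at its lowest located minimum; the geometries come from B3LYP-D3(BJ)/def2-SVP. At B3LYP-D3(BJ)/def2-SVP this step's barrier is 18.5 kcal/mol, at ωB97M-V/def2-TZVP 21.1 kcal/mol: a move by +2.6 kcal/mol. That move has a median of +1.9 kcal/mol in its class (110 steps computed alike) and runs from +0.8 kcal/mol to +2.7 kcal/mol in eight of ten: this step lies inside that span. Add the class's median to a barrier at B3LYP-D3(BJ)/def2-SVP: in eight of ten or more of these steps the sum lay within 1.1 kcal/mol of the barrier at ωB97M-V/def2-TZVP; on a next step of the class allow for as much. On this step itself 18.5 kcal/mol with the median added gives 20.4 kcal/mol, 0.7 kcal/mol from the 21.1 kcal/mol at ωB97M-V/def2-TZVP: within that allowance; without the median added the miss is 2.6 kcal/mol; this step is one of the 110 steps counted.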